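How far along its path does the saddle point of this step lie, and does the step go with its class?

Let us begin at the reactant end of the path, before any bond has started to change, and look at the step as drawn: `COC(=O)[C:6]1=[C:9](c2ccc(C#N)cc2)[CH2:1][C:7](=[O:2])[CH2:4]1>>COC(=O)[C:6]([C:9](c1ccc(C#N)cc1)=[CH2:1])=[CH2:4].[C-:7]#[O+:2]`. The step drawn here, read from left to right, is a cheletropic loss of carbon monoxide from a cyclic ketone to a diene.

On the left stands one molecule, a cyclic ketone whose ring has five members. Walk round that ring from the carbonyl carbon. C7 carries O2 through a double bond and is joined to the methylene carbon C1. C1 is joined to C9, C9 is joined to C6 through the double bond of the ring, C6 is joined to the methylene carbon C4, and C4 closes the ring back to C7. The ketone carbon is therefore flanked by two methylene groups.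

Now look at what sits on these atoms. C6 bears a methyl ester group, attached through the ester's carbonyl carbon. C9 bears a para-cyanophenyl group, a benzene ring with the cyano group across from C9. C1 and C4 each carry two hydrogens and no further group. The two methylene carbons therefore have different neighbours: C1 stands next to the aryl-bearing C9, and C4 stands next to the ester-bearing C6.

On the right stand two molecules. One is an open-chain diene, with C1 doubly bonded to C9, C9 singly bonded to C6, and C6 doubly bonded to C4. The other is carbon monoxide, made of C7 and O2, drawn with a triple bond, a formal negative charge on C7 and a formal positive charge on O2.

Between these two sides, two bonds break: C1-C7 and C4-C7. Both of them end at C7, so C7 leaves the ring with O2 still attached. C1-C9 rises to a double bond, C6-C4 rises to a double bond, and C9-C6 drops to a single bond. C7-O2 rises to the triple bond drawn for carbon monoxide. The ester group stays on C6 and the para-cyanophenyl group stays on C9, where they now sit on the two inner carbons of the diene.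

A bond's progress is the share made of its change in Wiberg bond order from end to end of the path; the energies, electronic, in the gas phase, at B3LYP-D3(BJ)/def2-SVP, count from the minimum at the reactant end of the path. The barrier comes to 54.9 kcal/mol, the reaction energy to +29.4 kcal/mol. The saddle point has C1-C7 at 2.18 Å (bond order 0.36) and C4-C7 at 2.09 Å (bond order 0.42). The 333 steps of its class, computed alike, have a median of 58% for how far the two breaking bonds have come at the saddle point, and eight of ten lie between 56% and 60%; here it is 60% on the mean: this step lies at the upper edge of that span, within a point of its end. Up to a reaction energy of +28.4 kcal/mol, their median, these steps make up the less uphill half, with saddle points at a median of 57%; the other half at 58%: within a point of each other: in this class the two halves do not part; this step is of the more uphill half. Its class beside two others computed alike, in the order of their median reaction energies; each gives that median and the median of how far the bonds have come at the saddle points: 120 steps of the kind an epoxidation of an alkene by a peracid (the Prilezhaev reaction): -52.6 kcal/mol, 28%; 162 steps of the kind a [3,3]-sigmatropic rearrangement of an allylic cyanate or thiocyanate to an isocyanate or isothiocyanate: -29.8 kcal/mol, 38%; this step's own class, 333 steps: +28.4 kcal/mol, 58%. In this step's class the bonds have come within 2 points of the class's median in eight of ten or more of the steps: so much to allow for on a next step of the class. With the geometries unchanged, a better level, ωB97M-V/def2-TZVP, gives this step a reaction energy of +23.8 kcal/mol. At ωB97M-V/def2-TZVP the median reaction energy for this step's class would be about +24 kcal/mol in place of +28.4 kcal/mol.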